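Start from the drawing alone: `C[Se@:8]([CH2:7][C:2](C=O)=[CH2:9])=[O:4]>>C[Se:8][O:4][CH2:9][C:2](C=O)=[CH2:7]`.

The forecaster reasoned that the oxygen on selenium would be strongly basic and nucleophilic. It reasoned that the carbon-selenium bond would be long and weak and that stretching it should cost little energy.

The drawing itself is easy to read. On the left, Se8 carries a methyl group, the oxygen O4 and the methylene carbon C7. C7 is joined to C2, and C2 carries the aldehyde group and a double bond to the terminal carbon C9. On the right, O4 stands between Se8 and C9, the methyl group is still on Se8, and the aldehyde group is still on C2. The new bond C9-O4 forms and C7-Se8 breaks. Meanwhile C2-C7 rises to a double bond, C9-C2 drops to a single bond, and Se8-O4 drops to a single bond. The reacting atoms are Se8, C7, C2, C9 and O4, and at the transition state they form a ring of five atoms.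

As drawn, from left to right, this step is a [2,3]-sigmatropic rearrangement of an allylic sulfoxide or selenoxide (the Mislow-Evans type).

The forecaster pictured a cyclic transition state with both partial bonds present at once. It reasoned that the aldehyde on C2 would make C9 the electrophilic end of an enal. It expected attack of the oxygen on this electron-poor carbon to lower the barrier relative to a plain allyl system. The forecaster argued that the product should gain a strong carbon-oxygen single bond and keep a conjugated enal. It reasoned that only the weak carbon-selenium bond and the polarized selenium-oxygen double bond would be lost, so the step should be clearly downhill. The forecaster concluded that such a step should have a transition state resembling the reactant. It expected the carbon-selenium bond to be only modestly stretched and the new carbon-oxygen bond to be still long. The forecaster expected a low barrier and an early transition state.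

The calculation locates a saddle point between the two minima, with a single imaginary frequency of 305i cm-1. Along the path the bonds change in one stage.

The new bond comes next, and its end point serves as the reference: the optimised product has a C9-O4 distance of 1.42 Å at the product end of the path. The saddle point itself has a C9-O4 distance of 1.93 Å at the transition state. The forecast of 2.05 Å for C9-O4 is 0.12 Å longer than the calculated value and counts as a hit.

The bond that breaks starts from a C7-Se8 distance of 2.03 Å at the reactant end of the path. In the computed saddle point the same pair of atoms stands at a C7-Se8 distance of 2.30 Å at the transition state. For this second distance, the forecast of 2.25 Å for C7-Se8 is 0.05 Å shorter than the calculated value and counts as a hit. The motion across the saddle point divides between the two bonds: of the stretching of the two forming and breaking bonds in the imaginary mode, C9-O4 makes up 86%.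

How high is the climb to this structure? Unless something else is named, an energy here is an electronic energy at ωB97M-V/def2-TZVP on geometries from B3LYP-D3(BJ)/def2-SVP in the gas phase and a barrier is counted from the minimum at the reactant end of the path. Level after level on the same structures (the saddle point and the minima on both sides, from B3LYP-D3(BJ)/def2-SVP), the barrier in electronic energy above the minimum at the reactant end of the path in the gas phase reads 8.1 kcal/mol at B3LYP-D3(BJ)/def2-SVP, 7.6 kcal/mol at B3LYP/6-31G(d), 10.9 kcal/mol at B3LYP-D3(BJ)/def2-TZVP, 12.0 kcal/mol at ωB97X-D/def2-SVP and 13.7 kcal/mol at ωB97M-V/def2-TZVP. Against that last value, the blind forecast of 11.0 kcal/mol for the barrier in electronic energy above the minimum at the reactant end of the path at ωB97M-V/def2-TZVP//B3LYP-D3(BJ)/def2-SVP in the gas phase lies 2.7 kcal/mol under the calculated value. Between the two ends of the path, the calculation then has a -9.5 kcal/mol reaction energy between the minima at the two ends of the path, in electronic energy at ωB97M-V/def2-TZVP//B3LYP-D3(BJ)/def2-SVP in the gas phase.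

What remains is the electronic state of the saddle point and how far its bonds have come. Charges are IAO charges and bond orders are Wiberg bond orders in the IAO basis, at B3LYP-D3(BJ)/def2-SVP. Selenium carries a charge of 1.09 e on Se8 at the reactant end of the path, set beside a charge of 0.82 e on Se8 at the transition state. The methylene carbon that leaves it carries a charge of -0.41 e on C7 at the reactant end of the path, set beside a charge of -0.29 e on C7 at the transition state.

The two bonds in question stand at a bond order of 0.45 for C9-O4 and a bond order of 0.57 for C7-Se8. The other bonds of the ring show a bond order of 1.27 for C2-C7, a bond order of 1.38 for C9-C2 and a bond order of 1.10 for Se8-O4. Expressed as progress along the path, C9-O4 has made 44% of its change in bond order, while C7-Se8 has made 28% of its change in bond order. C9-O4 is further along than C7-Se8 at the transition state, and the calculation assigns a synchronicity of 0.78 at the transition state. The two forming and breaking bonds have made 36% of their change in bond order on average at the transition state.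

On the position of the saddle point along the path, the blind forecast that the transition state would be early holds: the transition state is early.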